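In `CC[C:4](=[CH2:8])[CH:1]=[O:7]`, an ethyl group sits on C4, next to the aldehyde carbon C1 and its oxygen O7, and C8 is a methylene end carrying two hydrogens. Its partner, `C1C[CH:5]=[CH:6]1`, is cyclobutene: C5 and C6 are the two carbons of the ring's double bond, each with one hydrogen, and two methylene groups complete the four-membered ring. The one molecule on the product side is `CC[C:4]1=[CH:1][O:7][C@H:5]2CC[C@H:6]2[CH2:8]1`, a bicycle in which a ring of six atoms and a ring of four atoms share C5 and C6.

As drawn, from left to right, this step is a hetero-Diels-Alder reaction of a heterodiene with an alkene.

The chain O7, C1, C4, C8 of the aldehyde offers its two ends to the two alkene carbons of cyclobutene. C8-C6 forms between the methylene end and one of these carbons, and O7-C5 forms between the carbonyl oxygen and the other. Within the chain, C1-O7 drops to a single bond, and O7 stands as a ring ether oxygen on the product side. C8-C4 drops to a single bond, and C4-C1 rises to a double bond, which carries the ethyl group at C4 and a hydrogen at C1. In the four-membered ring, C6-C5 drops to a single bond. C5 and C6 are drawn as stereocentres in the product, each bearing one hydrogen.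

Both reaction energies are taken between the separate, relaxed molecules of the two sides, the reactant side's energy being taken off the product side's; the level is B3LYP-D3(BJ)/def2-SVP in the gas phase, for geometries and harmonic frequencies too; in this class two molecules become one. For this step the calculation gives a reaction energy of -34.6 kcal/mol in electronic energy and of -29.0 kcal/mol with zero-point energy: its correction is +5.6 kcal/mol. Every vibration keeps some energy even at absolute zero, its zero-point energy; two molecules end as one, so free motion has turned into further vibrations, and the product side holds more zero-point energy. Whatever the class, over 22,029 computed steps in which two molecules become one, the largest with 28 non-hydrogen atoms, around a median of +4.5 kcal/mol, four in five of the corrections lie from +3.4 kcal/mol to +5.6 kcal/mol; for a similar step of a class not counted here: add 4.5 kcal/mol to its electronic reaction energy; margin 1.1 kcal/mol. That margin comes from the classes counted, most of them cycloadditions, and holds less often outside them. Counting this class alone, 174 steps give a median correction of +5.3 kcal/mol, four in five between +4.9 kcal/mol and +6.0 kcal/mol; this step lies inside that range. The class's rule gives a further step's reaction energy with zero-point energy as its electronic reaction energy plus 5.3 kcal/mol, give or take 0.7 kcal/mol, that range's farthest reach from its median; what the margin covers is the correction's spread, not the error of a reaction energy. On this step the coarser rule gives -30.1 kcal/mol against -29.0 kcal/mol computed: 1.1 kcal/mol apart, inside the coarser rule's margin of 1.1 kcal/mol. The class's rule, worked likewise: -34.6 kcal/mol plus 5.3 kcal/mol gives -29.3 kcal/mol, 0.3 kcal/mol from the computed -29.0 kcal/mol, inside the class's margin of 0.7 kcal/mol; here the class's rule comes nearer.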